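`Br[c:1]1[n:4][n:2][cH:5][n:10][n:8]1.C[C:3]#[CH:6]>>C[C:3]1=[CH:6][C@H:5]2[N:2]=[N:4][C@:1]1(Br)[N:8]=[N:10]2`

`Clc1ccccc1-[c:1]1[n:4][n:2][cH:5][n:10][n:8]1.C[C:3]#[CH:6]>>C[C:3]1=[CH:6][C@@H:5]2[N:2]=[N:4][C@@:1]1(c1ccccc1Cl)[N:8]=[N:10]2`

Read from left to right, both reactions drawn here are of one class: each is a Diels-Alder reaction of an azine with an alkyne.

One thing is swapped between these two drawings: the bromine atom on C1 in the bromo member is replaced by a 2-chlorophenyl ring in the 2-chlorophenyl member. This group sits directly on a reacting atom, as C1 takes on a new bond in the reaction. The 2-chlorophenyl ring is tied to C1 through one of its carbons, and its chlorine stands on the ring carbon next door to that one.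

The rest of the drawing is common to both. The azine is a tetrazine, a six-membered ring of four nitrogens and two carbons, running C1, N4, N2, C5, N10, N8 and back to C1. C5 carries a hydrogen. The alkyne is propyne: C3 carries a methyl group and C6 a hydrogen.

Two new bonds form, C1-C3 and C5-C6, and none breaks outright. The alkyne thus spans the ring from C1 to C5. In the ring, C1-N4, C1-N8, N2-C5 and N10-C5 each drop to a single bond, and N4-N2 and N8-N10 each rise to a double bond. C3-C6 starts as a triple bond and ends as a double bond.

Each product is a bicycle with C1 and C5 as bridgeheads, linked by three two-atom bridges: C3-C6, N4-N2 and N8-N10. All four nitrogens stay in the product, and C1 still carries its bromine or its 2-chlorophenyl ring.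

Gaps of 1.0 kcal/mol or less are left uncalled; the energies at both levels rest on the geometries optimised at B3LYP-D3(BJ)/def2-SVP; for either member a barrier is the height above the separated molecules; the barriers are given in electronic energy, in the gas phase.

The barriers at M06-2X/def2-TZVP are 17.8 kcal/mol for the bromo member and 16.4 kcal/mol for the 2-chlorophenyl member; the 2-chlorophenyl member's is the lower by 1.4 kcal/mol.

The bromo member comes to a barrier of 18.0 kcal/mol at ωB97M-V/def2-TZVP, the 2-chlorophenyl member to one of 16.6 kcal/mol, a gap of 1.4 kcal/mol with the 2-chlorophenyl member as the lower.

The change from M06-2X/def2-TZVP to ωB97M-V/def2-TZVP moves the bromo member's barrier by +0.2 kcal/mol and the 2-chlorophenyl member's by +0.2 kcal/mol; the gap, the 2-chlorophenyl member's barrier less the bromo member's, stays at -1.4 kcal/mol: unchanged to the tenth.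

Over 150 counted pairs, made of 119 reactions of this class, by size, the median move is 0.3 kcal/mol for a barrier and 0.4 kcal/mol for a gap, and eight gaps of ten move by 0.7 kcal/mol or less; taken over the 62 pairs whose gap is called at M06-2X/def2-TZVP: the same order at ωB97M-V/def2-TZVP in 49, the other order in none, too close to call in 13; the class's count takes in this pair too.

Should a further pair of this class come up, the estimate of the gap at ωB97M-V/def2-TZVP is the gap at M06-2X/def2-TZVP, to within 0.7 kcal/mol in eight cases of ten; a single barrier moves no further here than a gap: 0.3 kcal/mol in the median against 0.4 kcal/mol; what is counted is what the change of level does to a pair's gap, not the error of either level.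

For this pair the gap's move is 0.0 kcal/mol: within the 0.7 kcal/mol that covers eight cases of ten; the order of the two holds, with the 2-chlorophenyl member the lower at M06-2X/def2-TZVP as at ωB97M-V/def2-TZVP.

How often such an estimate holds was counted on some computed cases of the class; for further cases it may hold less often.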